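On seeing `[CH3:5][CH2:1][NH:9][CH:7]=[O:8]` beside `[CH2:5]=[CH2:1]` and `[H]/[N:9]=[CH:7]/[OH:8]`, the forecaster pictured a fragmentation through a cyclic arrangement of the reacting atoms. What can be read off the drawings alone? O8-H5 forms, C5-H5 breaks and C1-N9 breaks. C5-C1 rises to a double bond, N9-C7 rises to a double bond, and C7-O8 drops to a single bond. H5, C5, C1, N9, C7 and O8 close a ring of six atoms at the saddle point.

How high should the climb be? The forecaster reasoned that the amide fragment leaves poorly, and it reasoned that the nitrogen lone pair is already shared with the carbonyl group. It thought that the imidic acid product is the weaker tautomer of the amide. The carbon-nitrogen bond would then be hard to break, and the barrier was expected to lie above that of an ester elimination. Where on the path should the saddle point lie? The forecaster judged the step to cost energy overall, so it expected a late transition state. The carbon-nitrogen bond was expected to be substantially stretched there. The migrating hydrogen should stand roughly midway between carbon and oxygen, and the forecaster thought it a little past the midpoint of its transfer.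

What has to be known before anything else is whether the located stationary point is a true saddle point. The optimised structure has a single imaginary frequency of 1282i cm-1. Which bonds move in that mode? C5-H5 makes up 53% of the stretching of the three forming and breaking bonds in the imaginary mode, and O8-H5 makes up 46% of the stretching of the three forming and breaking bonds in the imaginary mode. Does the path pause anywhere? In the calculation, the path runs in one stage.

Next comes the geometry, bond by bond. The hydrogen starts with C5-H5 at 1.10 Å at the reactant end of the path. How long is that bond at the top? The saddle point shows C5-H5 at 1.46 Å at the transition state. The forecast of 1.40 Å for C5-H5 came out 0.06 Å too short, which counts as a hit. On the other side of H5 the calculation finds O8-H5 at 1.17 Å, to be set beside O8-H5 at 0.98 Å at the product end of the path.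

The second breaking bond begins with C1-N9 at 1.46 Å at the reactant end of the path. At the top of the path the structure has C1-N9 at 1.99 Å at the transition state. As to this distance, the forecast of 2.02 Å for C1-N9 came out 0.03 Å too long, which counts as a hit.

Lengths alone do not say what it costs to reach this geometry. A convention is needed for that: energies are given in electronic energy at ωB97M-V/def2-TZVP//B3LYP-D3(BJ)/def2-SVP in the gas phase, unless something else is named, and a barrier is counted from the minimum at the reactant end of the path. The climb comes out as a barrier of 64.2 kcal/mol in electronic energy above the minimum at the reactant end of the path at ωB97M-V/def2-TZVP//B3LYP-D3(BJ)/def2-SVP in the gas phase. On this height, the blind forecast of 63.0 kcal/mol for the barrier in electronic energy above the minimum at the reactant end of the path at ωB97M-V/def2-TZVP//B3LYP-D3(BJ)/def2-SVP in the gas phase came out 1.2 kcal/mol too low, which counts as a hit.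

What remains is how far the bonds have come at the top. A word on the measure: the bond orders are of Wiberg's kind, in the IAO basis and the charges are IAO charges, at B3LYP-D3(BJ)/def2-SVP. For the hydrogen transfer, C5-H5 has covered 65% of the way to its product bond order at the transition state, and O8-H5 has covered 62% of the way to its product bond order. For the bond to nitrogen, C1-N9 has covered 55% of the way to its product bond order. Over the set, on average the three forming and breaking bonds stand at 61% of their change in bond order. Regarding the place of the saddle point on the path, the blind forecast that the transition state would be late holds: the saddle point is late.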